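The fork opens on two molecules. The diene `COC/[CH:5]=[CH:1]/[CH:6]=[CH:2]/C` ends in C5, which carries the methoxymethyl group, and in C2, which carries the methyl group. The alkyne `C[C:7]#[C:4]C#N` has a methyl group on C7 and a cyano group on C4. Each end of the diene can bond to either carbon of the alkyne. This gives two ways of joining the molecules, each closing a six-membered ring.

Path 1 is drawn as `COC/[CH:5]=[CH:1]/[CH:6]=[CH:2]/C.C[C:7]#[C:4]C#N>>COC[C@H:5]1[CH:1]=[CH:6][C@@H:2](C)[C:7](C)=[C:4]1C#N`: C2-C7 forms, and C5-C4 forms. Path 2 is drawn as `COC/[CH:5]=[CH:1]/[CH:6]=[CH:2]/C.C[C:7]#[C:4]C#N>>COC[C@@H:5]1[CH:1]=[CH:6][C@H:2](C)[C:4](C#N)=[C:7]1C`: C2-C4 forms, and C5-C7 forms. The remaining drawn changes are common to both paths. C6-C1 rises to a double bond, C2-C6 and C1-C5 drop to a single bond, and C7-C4 drops to a double bond. The paths differ in the pairing of the ends. On path 1 the cyano carbon C4 ends up bonded to C5, the ring carbon with the methoxymethyl group, and the methyl-bearing C7 ends up bonded to C2. On path 2 the cyano carbon C4 ends up bonded to C2, the ring carbon with the methyl group, and C7 ends up bonded to C5.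

A word on terms belongs here: by bond order is meant the Wiberg bond order in the IAO basis, at B3LYP-D3(BJ)/def2-SVP. The open questions are these. How long are the forming bonds at each transition state, and how far have they come? How high is each barrier? Does the pairing of the ends leave a gap between the two barriers?

At each transition state the reacting atoms form a ring of six atoms. Path 1 pairs C2 with C7 and C5 with C4. In the optimised structure, C5-C4 at the transition state of path 1, 2.50 Å, is longer than C2-C7, 2.17 Å. Path 2 pairs C2 with C4 and C5 with C7. In its saddle point, C2-C4 at the transition state of path 2, 2.52 Å, is longer than C5-C7, 2.14 Å.

With both saddle points in view, the question of height comes up. Here the level is ωB97M-V/def2-TZVP//B3LYP-D3(BJ)/def2-SVP in the gas phase, energies are told in electronic energy and a barrier is measured from the separated molecules, save where something else is named. Side by side, the barrier in electronic energy above the separated molecules at ωB97M-V/def2-TZVP//B3LYP-D3(BJ)/def2-SVP in the gas phase on path 2, 23.6 kcal/mol, and that on path 1, 24.2 kcal/mol, are about the same. Put as a gap, the barrier in electronic energy above the separated molecules at ωB97M-V/def2-TZVP//B3LYP-D3(BJ)/def2-SVP in the gas phase of path 1 and that of path 2 lie 0.6 kcal/mol apart, which counts as about the same. For the fork itself, path 2 and path 1 lie too close to name a winner.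

What then sets the two saddle points apart? One question is where each stands along its path. The transition state is early in both paths. Another is how far the forming bonds have come overall. The two paths are about the same in the mean share of their change in bond order that the two forming bonds have made and the synchronicity, all at the transition state. What differs is the pairing of the ends. On path 2, which of the new bonds has come further? At the transition state of path 2, C2-C4 is less advanced than C5-C7.

The products can be set side by side as well. Each holds a six-membered ring with two double bonds, and the two rings differ in where the cyano group stands. For these two rings as drawn, the reaction energy in electronic energy between the separate, relaxed molecules of the two sides at ωB97M-V/def2-TZVP//B3LYP-D3(BJ)/def2-SVP in the gas phase on path 2, -62.1 kcal/mol, and that on path 1, -62.8 kcal/mol, are about the same.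

The geometries carry barriers of their own. The barrier in electronic energy above the separated molecules at B3LYP-D3(BJ)/def2-SVP in the gas phase on path 2, 16.1 kcal/mol, is lower than that on path 1, 18.0 kcal/mol.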